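The forecaster saw two drawn structures, the list of bonds that change, the level and the medium, and no number of the calculation. The reactant is `C[C@H]1OCC[C@H]1O`, a saturated five-membered ring with one oxygen atom in it. With labels it reads `C[C@H:3]1O[CH2:4]C[C@H]1O`. C3 and C4 are the two ring carbons joined to the ring oxygen. C3 carries a methyl group and the hydrogen H3, and its other ring neighbour bears the hydroxyl group. C4 is a methylene carbon, and H4 is one of its hydrogens. In the step C3-H3 breaks, C4-H4 breaks, and H3-H4 forms, so that `[H][H]` leaves the ring. What stays is `C[C:3]1=[O+][CH-:4]C[C@H]1O`, drawn with a double bond from C3 to a positively charged oxygen and with a formal negative charge on C4.

From these drawings alone the forecaster reasoned about cost. It reasoned that two strong bonds from carbon to hydrogen are given up, and that only one bond between the hydrogens and one new pi bond to oxygen come back. The pi bond was thought to be weak, since its oxygen would have to carry a formal positive charge next to a bare carbanion. In the forecaster's view the methyl group and the neighbouring carbon would help the cationic side somewhat, while nothing except the adjacent positive oxygen would steady the negative carbon. A very costly climb was therefore expected. The forecaster argued that a step of this cost should have a transition state that looks like the products. Both bonds from carbon to hydrogen were expected to be considerably stretched there. The forecaster thought that C3-H3 would be the more stretched of the two, because positive character should develop at C3 before anything else.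

The geometry comes next, bond by bond. At the methylene carbon the optimised reactant has C4-H4 measuring 1.11 Å at the reactant end of the path, and the saddle point has C4-H4 measuring 1.92 Å at the transition state. The forecast of 1.48 Å for C4-H4 is 0.44 Å shorter than the calculated value. The bond at the tertiary carbon is treated in the same way. The path begins with C3-H3 measuring 1.11 Å at the reactant end of the path, and at its top the calculation finds C3-H3 measuring 2.03 Å at the transition state. The forecast of 1.55 Å for C3-H3 is 0.48 Å shorter than the calculated value. The two departing hydrogens are described by H3-H4 measuring 0.83 Å, to be set beside H3-H4 measuring 0.76 Å at the product end of the path.

Lengths say how the atoms stand, and bond orders say what is left of the bonding. As a convention, the bond orders are of Wiberg's kind, in the IAO basis and the charges are IAO charges, at B3LYP-D3(BJ)/def2-SVP. The computed saddle point carries an H3-H4 bond order of 0.79 at the transition state. For the two bonds to carbon, the bond order of C4-H4 at the transition state, 0.17, and that of C3-H3, 0.15, are about the same. Counted as progress, on average the three forming and breaking bonds stand at 83% of their change in bond order at the transition state. On the place of the saddle point along the path, the blind forecast that the transition state would be late holds: the transition state is late.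

The remaining question is how high the saddle point lies. For what comes now, energies are given in electronic energy at ωB97M-V/def2-TZVP//B3LYP-D3(BJ)/def2-SVP in the gas phase, unless something else is named, and a barrier is counted from the minimum at the reactant end of the path. The two ends of the path are separated by a reaction energy of 86.4 kcal/mol in electronic energy between the minima at the two ends of the path at ωB97M-V/def2-TZVP//B3LYP-D3(BJ)/def2-SVP in the gas phase. The loss of `[H][H]` from the ring has an 88.3 kcal/mol barrier in electronic energy above the minimum at the reactant end of the path at ωB97M-V/def2-TZVP//B3LYP-D3(BJ)/def2-SVP in the gas phase. Against that number, the blind forecast of 106.0 kcal/mol for the barrier in electronic energy above the minimum at the reactant end of the path at ωB97M-V/def2-TZVP//B3LYP-D3(BJ)/def2-SVP in the gas phase lies 17.7 kcal/mol over the calculated value.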